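`C[C:10]1=[CH:7][CH2:1][S:4](=O)(=O)[CH2:2][CH:6]=[C:9]1C#N>>C/[C:10]([CH:7]=[CH2:1])=[C:9](\C#N)[CH:6]=[CH2:2].O=[S:4]=O`

`C[C:10]1=[CH:7][CH2:1][S:4](=O)(=O)[CH2:2][CH:6]=[C:9]1C=O>>C/[C:10]([CH:7]=[CH2:1])=[C:9](\C=O)[CH:6]=[CH2:2].O=[S:4]=O`

Read from left to right, both reactions drawn here are of one class: each is a cheletropic loss of sulfur dioxide from a 2,7-dihydrothiepine 1,1-dioxide to a hexa-1,3,5-triene whose middle double bond is cis along the chain.

One change separates the two structures: the cyano member carries a cyano group on C9, the formyl member a formyl group on C9, and everything else is drawn alike. Each reactant is a seven-membered ring of six carbons and one sulfur, with two oxygens on the sulfur and a methyl group on a ring carbon. Going round the ring from the sulfur: S4, C1, C7, C10, C9, C6, C2, and back to S4. The methyl group is on C10. The ring has its double bonds at C7-C10 and C9-C6, and C1 and C2 are the methylene groups on S4. In both reactions C1-S4 and C2-S4 break, and no new link appears between atoms that were apart. C1-C7, C10-C9 and C6-C2 each rise to a double bond; C7-C10 and C9-C6 each drop to a single bond. C9 holds neither breaking bond: it is next to C6, which is bonded to C2, a carbon that parts from S4. C9 is itself an end of C10-C9 and of C9-C6. The products are sulfur dioxide, from S4 and its two oxygens, and an open-chain triene running C1, C7, C10, C9, C6, C2, with the methyl group on C10 and the cyano or formyl group on C9.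

A barrier means, for both members, the height above the reactant at its lowest located minimum; electronic energy and the gas phase hold for every barrier here; which barrier is the lower is said only for gaps over 1.0 kcal/mol; each structure is the one optimised at B3LYP-D3(BJ)/def2-SVP, whatever the level of its energy.

At M06-2X/def2-TZVP one finds a barrier of 34.8 kcal/mol for the cyano member and of 36.7 kcal/mol for the formyl member; the cyano member's is the lower by 1.9 kcal/mol.

For the cyano member the barrier at ωB97M-V/def2-TZVP is 37.7 kcal/mol, for the formyl member it is 39.5 kcal/mol; the cyano member's is the lower by 1.8 kcal/mol.

The barriers move by +2.9 kcal/mol for the cyano member and by +2.8 kcal/mol for the formyl member between M06-2X/def2-TZVP and ωB97M-V/def2-TZVP; the gap, the formyl member's barrier less the cyano member's, goes from +1.9 kcal/mol to +1.8 kcal/mol: a move of 0.1 kcal/mol.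

For the 128 pairs counted in this class, which 92 reactions make up, a gap moves by 0.1 kcal/mol in the median where a barrier moves by 2.8 kcal/mol (sizes alone), and by 0.2 kcal/mol or less in eight pairs of ten; 71 of the pairs have a gap that is called at M06-2X/def2-TZVP: at ωB97M-V/def2-TZVP the order is kept in 66 of these, turned round in none and too close to call in 5; this pair is among those counted.

Should a further pair of this class come up, the gap at ωB97M-V/def2-TZVP is estimated as the gap at M06-2X/def2-TZVP, plus or minus 0.2 kcal/mol in eight cases of ten; the barriers themselves move at least twice as far: 2.8 kcal/mol in the median against 0.1 kcal/mol; what is counted is how the change of level carries through a pair, not the error of either level.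

The gap of this pair moves by 0.1 kcal/mol, which lies within the 0.2 kcal/mol of eight in ten; the pair's order holds: the cyano member has the lower barrier at M06-2X/def2-TZVP and at ωB97M-V/def2-TZVP.

How often such an estimate holds was counted on some computed cases of the class; for further cases it may hold less often.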